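`C/[CH:5]=[CH:7]\N.C[C:1](=O)[O:2]O`

Look at the ring of atoms in which the bonds change: C1, O2, C7 and C5, four reacting atoms that form a ring at the saddle point. You get there from two molecules. One is `C/[CH:5]=[CH:7]\N`, with a double bond between C5 and C7; C5 bears a methyl group and C7 an amino group. The other is `C[C:1](=O)[O:2]O`, in which the carbonyl carbon C1 is bonded to O2, and O2 carries a hydroxyl group.

What has to happen to reach `C[C:1](=O)[CH:5](C)[CH:7](N)[O:2]O`? Read it off the drawings. C1-O2 breaks. C1-C5 forms, so the acetyl group ends up on C5. O2-C7 forms, so the hydroperoxy group ends up on C7, beside the amino group. C7-C5 drops to a single bond. In effect the two ends of one broken bond are added across the alkene, all in the same step.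

Now you need an energy, and with it a convention: energies are given in electronic energy at B3LYP-D3(BJ)/def2-SVP in the gas phase, unless something else is named, and a barrier is counted from the separated molecules. The saddle point and the minima on both sides of it were optimised at that level, and every other level you will meet is a single point on those structures.

How high is the climb at the geometry's own level? The calculation finds a 27.4 kcal/mol barrier in electronic energy above the separated molecules at B3LYP-D3(BJ)/def2-SVP in the gas phase.

What does the number become at each of the other levels? Take them one by one, beginning with the nearest in name. There the result is a 34.7 kcal/mol barrier in electronic energy above the separated molecules at B3LYP/def2-SVP//B3LYP-D3(BJ)/def2-SVP in the gas phase. As for the shift, set against B3LYP-D3(BJ)/def2-SVP, B3LYP/def2-SVP//B3LYP-D3(BJ)/def2-SVP raises the barrier, counted from the separated molecules, by 7.3 kcal/mol, both in electronic energy in the gas phase.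

Next, another functional with another basis set. The single points give a 33.1 kcal/mol barrier in electronic energy above the separated molecules at M06-2X/def2-TZVP//B3LYP-D3(BJ)/def2-SVP in the gas phase. Here, set against B3LYP-D3(BJ)/def2-SVP, M06-2X/def2-TZVP//B3LYP-D3(BJ)/def2-SVP raises the barrier, counted from the separated molecules, by 5.8 kcal/mol, both in electronic energy in the gas phase.

And the remaining level? You get a 31.5 kcal/mol barrier in electronic energy above the separated molecules at ωB97M-V/def2-TZVP//B3LYP-D3(BJ)/def2-SVP in the gas phase. For this one, set against B3LYP-D3(BJ)/def2-SVP, ωB97M-V/def2-TZVP//B3LYP-D3(BJ)/def2-SVP raises the barrier, counted from the separated molecules, by 4.1 kcal/mol, both in electronic energy in the gas phase.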